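A: On the left of `O=[S:4]1(=O)[CH2:2][CH:9]=[CH:8][C@H:3]1OC(F)(F)F>>O=[S:4]=O.FC(F)(F)O/[CH:3]=[CH:8]/[CH:9]=[CH2:2]`, C3 carries a trifluoromethoxy group through its oxygen, along with one hydrogen, and it stands next to S4, the sulfur with two doubly bonded oxygens.

B: And on the other side of S4?

A: C2, a plain methylene with two hydrogens and no substituent. So S4 is flanked by one substituted carbon and one unsubstituted carbon.

B: What links those two carbons?

A: C9 and C8, joined by the one double bond of the ring. C9 is bonded to C2, and C8 is bonded to C3. The ring has five atoms: S4, C2, C9, C8 and C3.

B: Now the right-hand side. Where has the sulfur gone?

A: It leaves as sulfur dioxide, `O=S=O`, with its two oxygens. The four carbons remain in one open chain, `[CH2:2]=[CH:9]/[CH:8]=[CH:3]/OC(F)(F)F`, and the trifluoromethoxy group stays on C3.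

B: Which bonds have to change to get there?

A: C2-S4 and C3-S4 break, and no bond forms as drawn. C2-C9 rises to a double bond, C8-C3 rises to a double bond, and C9-C8 drops to a single bond.

B: So one double bond in the ring becomes two in the chain?

A: Yes. The chain is a diene, with C2 as its methylene end and C3 as the end that bears the oxygen.

B: What becomes of the stereocentre?

A: C3 is the one stereocentre of the ring as drawn. In the chain it is a doubly bonded carbon with one hydrogen, and the stereocentre is gone.

B: How high is the barrier to this loss of sulfur dioxide?

A: Energies are electronic, at B3LYP-D3(BJ)/def2-SVP; the barrier is counted from the minimum at the reactant end of the path; each number in a solvent rests on single points at the gas-phase geometries and is set against the gas phase; 0.5 kcal/mol or less counts as about the same.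

A: For the loss of sulfur dioxide from this ring, the calculation gives a barrier of 15.9 kcal/mol in the gas phase.

B: With the conductor-like model, acetonitrile raises the barrier by 0.8 kcal/mol; toluene raises it by 0.5 kcal/mol: the second counts as about the same as in the gas phase.

B: With SMD, acetonitrile raises the barrier by 1.1 kcal/mol; toluene raises it by 0.6 kcal/mol.

A: The conductor-like model and SMD lie within 0.5 kcal/mol of each other in the barrier, for each solvent.

A: By charge is meant the IAO charge.

B: The labelled atoms as drawn are the sulfur S4 and the four carbons C2, C9, C8 and C3: C2-S4 and C3-S4 break, C2-C9 and C8-C3 rise to double bonds, and C9-C8 drops to a single bond.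

A: At the transition state the labelled atoms bear 0.50 e less charge, signs aside, than at the reactant end of the path.

A: Of every 100 steps computed alike whose labelled atoms bear over 0.10 e less charge, signs aside, at the transition state, acetonitrile in the conductor-like model lowers the barrier in 31, leaves it about the same in 36 and raises it in 33: this step is one of the 33 with the higher barrier; in SMD acetonitrile raises this step's barrier. This step's gas-phase barrier is better taken from ωB97M-V/def2-TZVP, which on the same geometries gives 29.3 kcal/mol.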